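How high is the barrier of this step, `CC(=O)/[CH:4]=[CH:2]/[CH:1]=[CH2:6].COCC[CH:8]=[O:3]>>COCC[C@H:8]1[CH2:6][CH:1]=[CH:2][C@H:4](C(C)=O)[O:3]1`, and how much does that number change when I change the level of theory?

Let us begin with the bonds. Two new bonds have to be made: C6-C8, which joins the methylene end of the diene chain to the aldehyde carbon, and C4-O3, which joins the carbon carrying the acetyl group to the aldehyde oxygen. Now walk through the drawn bonds around them. C8-O3 drops to a single bond, C2-C4 drops to a single bond, C6-C1 drops to a single bond, and C1-C2 rises to a double bond. The methoxyethyl chain on C8 and the acetyl group on C4 come through unchanged, and O3 links those two carbons in the product ring.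

As drawn, from left to right, this step is a hetero-Diels-Alder reaction of a diene with a heterodienophile.

The saddle point of this step was optimised at B3LYP-D3(BJ)/def2-SVP in the gas phase. There the reacting atoms form a ring of six atoms, and the shape is exo, with the acetyl carbonyl group s-cis to the reacting C2-C4 double bond. The minima on both sides were optimised at that same level, and every other level here is a single point on those geometries. Two questions are then open. How high is the barrier at the geometry's own level? And what does each other level do to that number for this saddle point?

For everything that comes now, energies are given in electronic energy at B3LYP-D3(BJ)/def2-SVP in the gas phase and a barrier is counted from the separated molecules, unless something else is named.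

Take the shifts one at a time, and start with the level that shares the basis set of the geometry's own level. In electronic energy in the gas phase, the change from B3LYP-D3(BJ)/def2-SVP to B3LYP/def2-SVP//B3LYP-D3(BJ)/def2-SVP raises the barrier, counted from the separated molecules, by 7.8 kcal/mol.

The next level has another method and another basis set. In electronic energy in the gas phase, the change from B3LYP-D3(BJ)/def2-SVP to M06-2X/6-31G(d)//B3LYP-D3(BJ)/def2-SVP raises the barrier, counted from the separated molecules, by 2.0 kcal/mol.

The last level also differs in both parts of its name. In electronic energy in the gas phase, the change from B3LYP-D3(BJ)/def2-SVP to ωB97X-D/6-311+G(d,p)//B3LYP-D3(BJ)/def2-SVP raises the barrier, counted from the separated molecules, by 5.2 kcal/mol.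

Now we can turn to the barriers themselves, in the same order of levels. In the calculation, the barrier in electronic energy above the separated molecules in the gas phase, always with the saddle point and the minima on both sides as optimised at B3LYP-D3(BJ)/def2-SVP, comes to 22.5 kcal/mol at B3LYP-D3(BJ)/def2-SVP, 30.3 kcal/mol at B3LYP/def2-SVP, 24.5 kcal/mol at M06-2X/6-31G(d) and 27.7 kcal/mol at ωB97X-D/6-311+G(d,p).

There remains the other end of the path: what is the energy of the whole step, from the separate reactants to the product? Let us keep the same order. The calculation gives a -26.2 kcal/mol reaction energy in electronic energy between the separate, relaxed molecules of the two sides at B3LYP-D3(BJ)/def2-SVP in the gas phase. Next comes a -16.9 kcal/mol reaction energy in electronic energy between the separate, relaxed molecules of the two sides at B3LYP/def2-SVP//B3LYP-D3(BJ)/def2-SVP in the gas phase. After that stands a -33.5 kcal/mol reaction energy in electronic energy between the separate, relaxed molecules of the two sides at M06-2X/6-31G(d)//B3LYP-D3(BJ)/def2-SVP in the gas phase. The list closes with a -26.6 kcal/mol reaction energy in electronic energy between the separate, relaxed molecules of the two sides at ωB97X-D/6-311+G(d,p)//B3LYP-D3(BJ)/def2-SVP in the gas phase.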